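The bonds to be made in `C[Si](C)(C)[N:3]=[N+:5]=[N-:1].FC(F)(F)OC[C:7]#[CH:4]>>C[Si](C)(C)[n:3]1[n:5][n:1][cH:4][c:7]1COC(F)(F)F` are N3-C7 and N1-C4, and no bond has to break outright. The three nitrogens N3, N5 and N1 end up with the carbons C4 and C7 in one ring of five atoms. A second reaction starts from `CS(=O)(=O)[N:3]=[N+:5]=[N-:1]` in place of `C[Si](C)(C)[N:3]=[N+:5]=[N-:1]`, with `C#CCOC(F)(F)F` as the other reactant in both cases. The one change is the group on N3, methylsulfonyl against trimethylsilyl. That group sits directly on an atom that gains a bond.

What does this change do to the barrier? And what happens at N3, at N1 and at the two carbons when the transition states are set side by side?

The energies here share one convention: unless the sentence names something else, read every energy as electronic energy at ωB97M-V/def2-TZVP on geometries from B3LYP-D3(BJ)/def2-SVP in the gas phase and every barrier as measured from the separated molecules. In the calculation, from the trimethylsilyl member to the methylsulfonyl member the barrier in electronic energy above the separated molecules at ωB97M-V/def2-TZVP//B3LYP-D3(BJ)/def2-SVP in the gas phase goes down by 1.5 kcal/mol, from 18.6 kcal/mol to 17.1 kcal/mol.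

Turning to the transition states, the charges are IAO charges and the bond orders are of Wiberg's kind, in the IAO basis, at B3LYP-D3(BJ)/def2-SVP. The group stands on N3. The bond to ask about next is N3-C7, and beside it N1-C4, the other new bond. The optimised structures show that N1-C4 at the transition state of the trimethylsilyl member, 2.11 Å, is shorter than N3-C7, 2.17 Å, and N1-C4 at the transition state of the methylsulfonyl member, 2.13 Å, is shorter than N3-C7, 2.18 Å. How evenly do the two new bonds develop in each member? For the first, at the transition state of the trimethylsilyl member, N1-C4 and N3-C7 are about equally far along. For the second, at the transition state of the methylsulfonyl member, N1-C4 and N3-C7 are about equally far along. Comparing the members directly, the two members are about the same in the N3-C7 distance, the N1-C4 distance and the charge on C4, all at the transition state. As for the position along the path, the transition state is early in both members.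

The charges on the other reacting atoms remain to be compared, beginning with the atom that carries the group. Here the charge on N3 at the transition state of the trimethylsilyl member, -0.43 e, is more positive than that at the transition state of the methylsulfonyl member, -0.46 e. N1 sits at the other end of the nitrogen chain, two bonds from N3, and is bonded to C4 in the product. At this terminus, the charge on N1 at the transition state of the trimethylsilyl member, -0.18 e, is more negative than that at the transition state of the methylsulfonyl member, -0.10 e. C7 carries the methylene arm with the trifluoromethoxy group and is bonded to N3 in the product. For this carbon, the charge on C7 at the transition state of the trimethylsilyl member, -0.05 e, is more negative than that at the transition state of the methylsulfonyl member, -0.01 e.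

Where does each reaction end? The two product rings differ in the group on N3 alone. Computed for both sides of each reaction, the reaction energy in electronic energy between the separate, relaxed molecules of the two sides at ωB97M-V/def2-TZVP//B3LYP-D3(BJ)/def2-SVP in the gas phase for the methylsulfonyl member, -67.0 kcal/mol, is higher than that for the trimethylsilyl member, -70.3 kcal/mol.

Does the charge on N1 at the transition state go along with the barrier here?

In this pair the lower barrier in electronic energy above the separated molecules at ωB97M-V/def2-TZVP//B3LYP-D3(BJ)/def2-SVP in the gas phase goes with the less negative charge on N1 at the transition state.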